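In the reactant `C[CH2:2][CH2:5][C:8](=O)C(N)(O)O`, C8 is the carbonyl carbon of a ketone, and its neighbour on the far side from C5 is a carbon bearing an amino group and two hydroxyl groups. C5 is a methylene group between C8 and C2; C2 bears H2, one further hydrogen and a methyl group. The step as drawn is `C[CH2:2][CH2:5][C:8](=O)C(N)(O)O>>NC(O)(O)[CH:8]=O.C[CH:2]=[CH2:5]`. The steps classed with this one are steps that start from one molecule, taken from two public data sets and computed anew; they share one pattern of bonds with it: a carbon-hydrogen bond forms, a carbon-carbon bond breaks, a carbon-hydrogen bond breaks and a carbon-carbon single bond becomes a double bond. For the class it counts which bonds change and which of them share an atom, nothing else in the molecule; no member has more than 10 non-hydrogen atoms.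

One molecule gives two, and two bonds break while one forms. C5-C8 breaks, which parts the three-carbon chain from the carbonyl carbon. C2-H2 breaks at the carbon two bonds along that chain from C8, and C8-H2 forms, so the hydrogen moves from C2 to the carbonyl carbon. At the saddle point the reacting atoms C2, C5, C8 and H2 form a ring of four atoms. C8 now bears the former H2 where it bore C5, and the fragment holding it is an aldehyde. C5-C2 rises to a double bond in propene, with C2 left bearing one hydrogen and the methyl group and C5 a methylene end.

Barriers from the minimum at the reactant end of the path, in electronic energy, in the gas phase, on geometries optimised at B3LYP-D3(BJ)/def2-SVP. -0.9 kcal/mol: by so much this step's barrier moves from B3LYP/def2-SVP, 71.9 kcal/mol, to B3LYP-D3(BJ)/def2-SVP, 71.0 kcal/mol. The class's own record, 309 steps computed alike: a median move of -0.2 kcal/mol, eight of ten from -0.6 kcal/mol to +0.3 kcal/mol: this step lies under the lower end of that span. A small median move, -0.2 kcal/mol: the allowance is what to mind; what carries over to a next step computed alike is the barrier at B3LYP/def2-SVP plus the class's median, with an allowance of 0.5 kcal/mol, as an estimate of the barrier at B3LYP-D3(BJ)/def2-SVP: in the class itself that held for eight of ten or more of the steps. If nothing is added, this step's barrier at B3LYP/def2-SVP is 0.9 kcal/mol off the one at B3LYP-D3(BJ)/def2-SVP; adding the median gives 71.7 kcal/mol and leaves 0.7 kcal/mol: outside the allowance. This step is itself among the 309 steps counted.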